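Which bonds have to be made, and which broken, in `COC(=O)[c:2]1[n:4][n:6][cH:7][n:5][n:1]1.C[C:11]#[C:9]CO>>COC(=O)[C@@:2]12[N:4]=[N:6][C@@H:7]([N:5]=[N:1]1)[C:11](C)=[C:9]2CO`? The step drawn here, read from left to right, is a Diels-Alder reaction of an azine with an alkyne. Two bonds form: C2-C9 and C7-C11. As drawn, none breaks. What are the two molecules on the left? One is a six-membered ring of four nitrogens and two carbons. Go round it and you meet C2, N4, N6, C7, N5 and N1, and then you are back at C2. What do its two carbons carry? C2 bears a methyl ester group, and C7 bears a hydrogen. The other molecule is an alkyne, with its triple bond between C9 and C11. And at the ends of that triple bond? C11 bears a methyl group, and C9 bears a hydroxymethyl group. Now look at the right-hand side, where you find one bicyclic molecule. C2 and C7 are its bridgeheads, and three two-atom bridges join them: N4 and N6, N1 and N5, C9 and C11. What has become of the bonds in the old ring? C2-N1, C2-N4, N5-C7 and N6-C7 each drop to a single bond, while N1-N5 and N4-N6 each rise to a double bond. C9-C11 is a double bond in the product. Count the neighbours at the reacting carbons on this side. C2 has the ester carbon, N1, N4 and C9. C7 has the hydrogen, N5, N6 and C11. C9 has C2, C11 and the carbon of the hydroxymethyl group, and C11 has C7, C9 and the methyl carbon. The geometries come from B3LYP-D3(BJ)/def2-SVP and stay the same at both levels; the energies are electronic, in the gas phase; by reaction energy is meant the difference between the separate, relaxed molecules of the two sides. This step's reaction energy reads -46.0 kcal/mol at B3LYP-D3(BJ)/def2-SVP and -39.7 kcal/mol at B3LYP-D3(BJ)/def2-TZVP, a shift of +6.3 kcal/mol. In this class, with 182 steps counted, the median shift is +5.2 kcal/mol, with eight of ten between +4.1 kcal/mol and +6.1 kcal/mol; this step, one of those counted, lies over that span. On a further step of the class, the estimate of the reaction energy at B3LYP-D3(BJ)/def2-TZVP is the value at B3LYP-D3(BJ)/def2-SVP plus 5.2 kcal/mol, give or take 1.1 kcal/mol, as far as that span reaches from the median; the margin tells how well the one level can stand in for the other in this class, not how accurate either is. This step by the rule: -46.0 kcal/mol plus 5.2 kcal/mol comes to -40.8 kcal/mol; the value computed at B3LYP-D3(BJ)/def2-TZVP is -39.7 kcal/mol, 1.1 kcal/mol away, inside the margin; taken over unchanged, the value at B3LYP-D3(BJ)/def2-SVP would lie 6.3 kcal/mol from the one at B3LYP-D3(BJ)/def2-TZVP; a step beyond the span's end nearer the median can still lie inside the margin, which is the span's longer side.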